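In `C[Si](C)(C)[C:6]1=[CH:4][CH:5]=[CH:9][CH2:11][CH2:1]1.[CH:12]#[CH:10]>>C[Si](C)(C)[c:6]1[cH:4][cH:5][cH:9][cH:11][cH:1]1.[CH2:12]=[CH2:10]` the bonds to be made are H11-C12 and H1-C10, and the bonds to be broken are H11-C11 and C1-H1. The step drawn here, read from left to right, is a transfer of two hydrogens from a cyclohexadiene to an alkyne, drawn as one step. The six-membered ring of the cyclohexadiene runs through C6, C4, C5, C9, C11 and C1, with C6-C4 and C5-C9 drawn as its two double bonds. C11 and C1 are adjacent methylene carbons, each bearing two hydrogens: H11 is one of those on C11, and H1 is one of those on C1. C6 carries the trimethylsilyl group and is bonded to C1, whereas C4, C5 and C9 each bear one hydrogen. The second reactant is ethyne, in which a triple bond joins C12 and C10 and each of these carbons bears one hydrogen. On the product side, C12 and C10 are joined by a double bond in ethene, with the former H11 now on C12 and the former H1 now on C10. The six ring carbons now form a benzene ring, in which C1 and C11 each bear one hydrogen. On geometries from B3LYP-D3(BJ)/def2-SVP throughout: electronic energies in the gas phase, with barriers from the separated molecules. This step's barrier reads 27.6 kcal/mol at B3LYP/def2-SVP and 22.3 kcal/mol at B3LYP-D3(BJ)/def2-SVP, a move by -5.3 kcal/mol. In its class the 46 steps computed alike have a median move of -5.3 kcal/mol; the middle eight tenths reach from -6.9 kcal/mol to -4.4 kcal/mol: this step lies inside that span. On a next step computed alike the B3LYP/def2-SVP barrier and the class's median together estimate the barrier that B3LYP-D3(BJ)/def2-SVP would give, allowance 1.6 kcal/mol: eight of ten or more of the steps counted came within the allowance. With no median added, this step's two barriers, 27.6 kcal/mol and 22.3 kcal/mol, are 5.3 kcal/mol apart; the median puts the sum at 22.3 kcal/mol, a distance of 0.0 kcal/mol: within the allowance. The 46 steps counted do not include this step. With the geometries unchanged, a better level, ωB97M-V/def2-TZVP, gives this step a barrier of 33.4 kcal/mol.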